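Which bonds change in the step `COc1cccc(OC)c1OCCNC[C@H:5]1C[S@@+]([O-])c2ccccc2O1.[O:8][N:2]1C(=O)c2c(cccc2)C1=O>>COc1cccc(OC)c1OCCNC[C:5]1C[S@@+]([O-])c2ccccc2O1.c1cccc2c1C([N:2]([OH:8])C2=O)=O`, how long are they at the saddle point, and what is the barrier?

C5 carries H5 and belongs to the ring of the substrate. Its other three neighbours are the ring oxygen, which is attached to the fused benzene ring; a ring methylene group, which is attached to the sulfinyl sulfur; and a methylene group outside the ring. That outer methylene group bears the secondary amine nitrogen, and from there an ethylene chain runs to an aryl ether whose ring carries two methoxy groups. The sulfur is drawn with a formal positive charge and its oxygen with a formal negative charge. In the phthalimide oxyl, O8 sits on N2, and N2 stands between the two carbonyl groups of the imide ring. As drawn, O8 has no hydrogen on the reactant side and carries the former H5 on the product side, where C5 has none. C5-H5 breaks and H5-O8 forms.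

As drawn, the step is a hydrogen atom transfer to the phthalimide N-oxyl radical.

Does H5 stand nearer to C5 or to O8 at the transition state? The calculation places C5-H5 at 1.10 Å at the reactant end of the path. The saddle point has H5-O8 measuring 1.22 Å and C5-H5 at 1.34 Å at the transition state, and the optimised product has H5-O8 of length 1.01 Å at the product end.

N2-O8 is drawn as a single bond on both sides. Do its computed lengths differ between the pictures? They appear as N2-O8 at 1.25 Å at the reactant end of the path, N2-O8 at 1.33 Å in the transition state and N2-O8 at 1.36 Å at the end of the path.

How high does the barrier lie, and where does the step end? For the energies, values are gas-phase free energy (1 atm, 298 K, low modes after Grimme), measured from the complex of both partners. The source of the energies and coordinates is OrbMol v2, a neural network potential. The potential imitates ωB97M-V with def2-TZVPD. Each electronic energy carries a correction from a small network trained on related steps at the potential's target DFT level. This step carries a 20.1 kcal/mol barrier. Its balance is a reaction energy that comes to 0.0 kcal/mol from start to end of the path, the products lying together as one complex. A single conformer and arrangement of the partners was followed, and a lower one may exist. A hydrogen bond that is not drawn joins the former H5 to a nitrogen (two bonds from C5) at the end. Thermal terms stem from the potential without the correction.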